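Here is the step: `CC1(C)C(=S)N(c2cc[c:1]([I:3])cc2)c2ncccc21.[Cu:4]<-1(<-[n]2ccccc2-c2cccc[n]12)[N:2]1C(CCC1)=O>>[Cu:4]<-1([N:2]2CCCC2=O)(<-[n]2ccccc2-c2cccc[n]21)([c:1]1ccc(N2c3c(C(C)(C2=S)C)cccn3)cc1)[I:3]`. Start at the thioamide end of the organic partner. A carbon double-bonded to sulfur sits in a five-membered ring, next to a carbon that carries a pair of methyl groups. That ring is fused to a pyridine, whose nitrogen lies beside the fusion carbon attached to the ring nitrogen. The ring nitrogen carries a benzene ring, and at the para position of that benzene ring, C1 holds I3.

From I3 the walk crosses to the second partner, with Cu4 at its centre. The ligands on Cu4 at the start include bipyridine and a deprotonated pyrrolidinone. The joined pyridine rings hold the metal through both ring nitrogens, and the five-membered lactam holds it through N2, the atom beside its carbonyl carbon. The change drawn is an oxidative addition of an aryl halide to a neutral copper complex. Now read the two ends of the drawing against each other. By the drawing, Cu4-C1 and Cu4-I3 form, and C1-I3 breaks. The thioamide end and its fused pyridine stay as they are, and N2 and both pyridine nitrogens stay on the metal. A neural network potential named OrbMol v2 provided both energies and geometries.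

The drawing leaves several matters open. Do the partners start as one unit or as two? The two drawn molecules make up one complex at the start. Does the carbon bearing iodine already sit on the metal in that unit? The aryl halide is not yet bound to Cu4 at the start, and its approach is part of the climb. Which spin state applies along the path? The complex was taken as a singlet throughout.

Then the shape. How far has the old bond gone at the top of the path? C1-I3 is 2.43 Å in the transition structure, against 2.09 Å before the step and 3.04 Å after the step. How far along is the new bond to carbon? At the transition state Cu4-C1 is 2.05 Å, after the step 1.91 Å. And the new bond to iodine? Cu4-I3 is 2.53 Å in the transition state and 2.49 Å after the step. What happens to the lactam nitrogen on the metal? At the saddle point Cu4-N2 is 1.97 Å, after the step 1.90 Å. How do the angles at the metal open or tighten as the product forms? The angle C1-Cu4-I3 is 63° at the transition state and 87° after the step, and the angle N2-Cu4-C1 runs from 93° in the transition structure to 84° after the step.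

Last come the energies. OrbMol v2 approximates ωB97M-V/def2-TZVPD; a small network taught at that level on similar steps corrected the electronic energies. The electronic energies hold no zero-point energy. Gas-phase electronic energy is meant, measured from the starting form. The path passes over a saddle point 28.0 kcal/mol above the start. The barrier is counted from one conformer and arrangement of the partners, and a lower one is not ruled out. The second minimum sits 23.7 kcal/mol above the first. At the end of this step one nitrogen of the chelating ligand is held only loosely by copper.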